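Let us put `C1CC1[NH2+:8][BH3-:5].Fc1ccccc1[N:4]=[CH2:7]>>C1CC1[NH:8][BH2:5].Fc1ccccc1[NH:4][CH3:7]` on the board and name the bonds at stake: H8-N4 and H5-C7 form, H8-N8 and B5-H5 break. H5 passes from boron B5 to carbon C7, and H8 passes from nitrogen N8 to nitrogen N4. Both hydrogens come from `[BH3-][NH2+]C1CC1`, and this partner stays the same in both reactions.

What we change is the group on N4: the 2-fluorophenyl group in `[CH2:7]=[N:4]c1ccccc1F`, the cyanomethyl group in `[CH2:7]=[N:4]CC#N`. The varied group therefore sits directly on an atom that takes on a new bond, and that atom is also joined to C7. What does this one change do to the barrier? Does it reach only H8-N4, or also the bonds around H5? What happens to the charge on N4?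

Here the level is ωB97M-V/def2-TZVP//B3LYP-D3(BJ)/def2-SVP in the gas phase, energies are told in electronic energy and a barrier is measured from the separated molecules, save where something else is named. From the 2-fluorophenyl member to the cyanomethyl member the barrier in electronic energy above the separated molecules at ωB97M-V/def2-TZVP//B3LYP-D3(BJ)/def2-SVP in the gas phase goes up by 1.5 kcal/mol, from 5.9 kcal/mol to 7.4 kcal/mol.

Now we look at each transition state in turn. Charges are IAO charges and bond orders are Wiberg bond orders in the IAO basis, at B3LYP-D3(BJ)/def2-SVP. The group stands on N4, so we begin with H8-N4 and its partner among the new bonds. Which has come further, H8-N4 or H5-C7? At the transition state of the 2-fluorophenyl member, H8-N4 is less advanced than H5-C7, and at the transition state of the cyanomethyl member, H5-C7 is further along than H8-N4.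

Next we follow H8 itself, on its way from N8 to N4. How do its two bonds stand to each other? At the transition state of the 2-fluorophenyl member, H8-N8 and H8-N4 are about equally far along, and H8-N8 and H8-N4 are about equally far along at the transition state of the cyanomethyl member.

Then comes H5, on its way from B5 to C7. At the transition state of the 2-fluorophenyl member, B5-H5 and H5-C7 are about equally far along, and at the transition state of the cyanomethyl member, B5-H5 and H5-C7 are about equally far along.

How do the two breaking bonds compare? At the transition state of the 2-fluorophenyl member, H8-N8 is less advanced than B5-H5, and B5-H5 is further along than H8-N8 at the transition state of the cyanomethyl member.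

Where on the path do these saddle points stand? The transition state is early in both members. Setting the members against each other atom by atom, we find that the two members are about the same in the share of its change in bond order that H8-N4 has made, the share of its change in bond order that H5-C7 has made, the share of its change in bond order that H8-N8 has made, the share of its change in bond order that B5-H5 has made, the charge on H8, the charge on N8, the charge on B5, the charge on H5 and the charge on C7, all at the transition state.

Back at N4, the atom that bears the varied group, the charge on N4 at the transition state of the 2-fluorophenyl member, -0.38 e, is more positive than that at the transition state of the cyanomethyl member, -0.43 e.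

And where does the step end? The reaction energy in electronic energy between the separate, relaxed molecules of the two sides at ωB97M-V/def2-TZVP//B3LYP-D3(BJ)/def2-SVP in the gas phase for the cyanomethyl member, -33.8 kcal/mol, is higher than that for the 2-fluorophenyl member, -35.9 kcal/mol.

To close, we return to the barriers, and the barrier in electronic energy above the separated molecules at B3LYP-D3(BJ)/def2-SVP in the gas phase for the cyanomethyl member, -0.9 kcal/mol, is higher than that for the 2-fluorophenyl member, -3.4 kcal/mol.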